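`COc1ccc([C-:1]([CH:9]=[CH2:4])[N+:8](C)=[CH2:3])cc1`

The bonds that have to be made or changed, C3-C4, C1-C9, N8-C3 and C9-C4, carry their atom labels in this drawing: `COc1ccc([C-:1]([CH:9]=[CH2:4])[N+:8](C)=[CH2:3])cc1>>COc1ccc([C:1]2=[CH:9][CH2:4][CH2:3][N:8]2C)cc1`. The step drawn here, read from left to right, is a 1,5-electrocyclisation of a C-vinyl azomethine ylide.

The reactant is a single open-chain molecule, and its formal charges sit on two neighbouring atoms, the negative one on C1 and the positive one on N8. C1 has three neighbours: N8, C9 and a phenyl ring that carries a methoxy group para to C1. N8 is bonded to C1, to a methyl group and, by a double bond, to C3, a methylene end. C9 bears one hydrogen and is joined by a double bond to C4, the other methylene end. So the chain runs C3, N8, C1, C9, C4, five atoms in a row with a methylene carbon at each end, and those two ends are the atoms that have to meet. The methoxy group, the phenyl ring and the methyl group on N8 are drawn the same on both sides.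

C3-C4 forms, and it is the one new bond of the step; no bond breaks outright. N8-C3 drops to a single bond, C9-C4 drops to a single bond, and C1-C9 rises to a double bond. The product is neutral and holds a new five-membered ring of N8, C1, C9, C4 and C3. In that ring C1 bears the phenyl ring and its double bond to C9, N8 bears its methyl group, and C3 and C4 are both ring methylenes.

Geometries from B3LYP-D3(BJ)/def2-SVP; on them electronic energies in the gas phase, barriers from the reactant at its lowest located minimum. At B3LYP-D3(BJ)/def2-SVP this step's barrier is 10.5 kcal/mol, at ωB97M-V/def2-TZVP 8.7 kcal/mol: a move by -1.8 kcal/mol. Its class, 93 steps computed alike, has a median of -1.6 kcal/mol for that change, with eight of ten from -1.9 kcal/mol to -0.6 kcal/mol: this step lies inside that span. Add the class's median to a barrier at B3LYP-D3(BJ)/def2-SVP: in eight of ten or more of these steps the sum lay within 1.0 kcal/mol of the barrier at ωB97M-V/def2-TZVP; on a next step of the class allow for as much. For this step too the sum came within the allowance: 8.9 kcal/mol, 0.2 kcal/mol from its barrier at ωB97M-V/def2-TZVP; taken as it is, the barrier at B3LYP-D3(BJ)/def2-SVP misses that at ωB97M-V/def2-TZVP by 1.8 kcal/mol; this step is itself among the 93 steps counted.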